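Which bonds change when this nitrile sulfide meets this cyclic alkene, and how should I read the barrier of the step?

Look at the groups first: in `[CH:5]#[N+:8][S-:9].CO[C:2]1=[CH:1]CCCC1=O>>CO[C@:2]12C(=O)CCC[C@H:1]1[S:9][N:8]=[CH:5]2`, C2 carries a methoxy group and is bonded to the ring's ketone carbon, while C1 carries one hydrogen and is bonded to a ring methylene. As drawn, from left to right, this step is a 1,3-dipolar cycloaddition of a nitrile sulfide to an alkene.

Take the nitrile sulfide as a chain of three atoms. C5 bears one hydrogen and is drawn with a triple bond to N8, N8 has a formal positive charge, and S9 at the other end has a formal negative charge. The alkene is a ring of six carbons. Two bonds form, C5-C2 and S9-C1. C2-C1 drops to a single bond, and C5-N8 is drawn as a double bond in the product, where N8 and S9 have no formal charge. C2 now holds the methoxy group, the ketone carbon, C5 and C1, and C1 holds S9, its hydrogen, the ring methylene and C2. The product has a new ring of five atoms, fused to the ring of six carbons.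

The barriers told here are electronic energies, all at B3LYP-D3(BJ)/def2-SVP; every structure stays as optimised in the gas phase; a solvent model changes the energy alone; a barrier is counted from the separated molecules. In the gas phase this step's barrier is 5.0 kcal/mol; in a conductor-like polarizable continuum model of acetonitrile it is 10.1 kcal/mol; the shift with the change of medium is +5.1 kcal/mol. Taking the 570 counted steps of the class together, the shifts centre on a median of +2.6 kcal/mol, with eight of ten inside +1.7 kcal/mol to +4.4 kcal/mol; this step is one of the counted; it lies above that span. For a further step that belongs to this class, the barrier in the gas phase plus 2.6 kcal/mol serves as the estimate of the one in the conductor-like model of acetonitrile, plus or minus 1.8 kcal/mol, the span's greatest distance from the median; that margin is on the change of medium alone; more than half of the median shift is margin here (1.8 kcal/mol of 2.6 kcal/mol): the direction carries to a further step, the size much less so. This step's barrier by the rule is 5.0 kcal/mol plus 2.6 kcal/mol, which is 7.6 kcal/mol, and the calculation in the conductor-like model of acetonitrile has 10.1 kcal/mol, so that 2.5 kcal/mol lies between the two, outside the margin; had nothing been added, 5.1 kcal/mol would lie between the two.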